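As drawn, the difluoromethyl member starts from `C=C/C=C\C=C/CC(F)F` and the cyclobutyl member from `C=C/C=C\C=C/CC1CCC1`. Each reactant has a saturated carbon attached to one end of a conjugated triene, and that carbon bears the group that varies. With labels on the reacting atoms, the difluoromethyl reaction is written `FC(F)[CH2:3]/[CH:5]=[CH:10]\[CH:4]=[CH:7]/[CH:9]=[CH2:8]>>FC(F)/[CH:3]=[CH:5]/[CH:10]=[CH:4]\[CH:7]=[CH:9]/[CH3:8]`, and the cyclobutyl reaction carries the same labels. H3 sits on C3, the carbon with the varied group, and the methylene end of the triene is C8. The new bond H3-C8 forms and H3-C3 breaks. C3-C5, C10-C4 and C7-C9 each rise to a double bond, and C5-C10, C4-C7 and C9-C8 each drop to a single bond. The one change therefore stands directly on an atom that loses a bond.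

The forecaster reasoned that the difluoromethyl group would draw electron density from C3 and polarise the bond to H3. The hydrogen would then be released more easily toward C8. The forecaster argued that the fluorines would stabilise negative character developing on the carbon framework. The forecaster judged that the cyclobutyl ring would offer no comparable stabilisation. The forecaster concluded that the difluoromethyl member would have the lower barrier, with a definite gap between the two.

What follows is electronic energy at ωB97M-V/def2-TZVP on geometries from B3LYP-D3(BJ)/def2-SVP in the gas phase wherever nothing else is named, with each barrier counted from the reactant at its lowest located minimum. On the direction of the effect, the blind forecast that the difluoromethyl member would have the lower barrier does not hold: the barrier in electronic energy above the reactant at its lowest located minimum at ωB97M-V/def2-TZVP//B3LYP-D3(BJ)/def2-SVP in the gas phase for the cyclobutyl member, 26.9 kcal/mol, is lower than that for the difluoromethyl member, 28.3 kcal/mol. The blind forecast of 1.5 kcal/mol for the gap by which the difluoromethyl member would lie below the other, both barriers taken in electronic energy above the reactant at its lowest located minimum at ωB97M-V/def2-TZVP//B3LYP-D3(BJ)/def2-SVP in the gas phase, came out 2.9 kcal/mol too large. Set side by side, the barrier in electronic energy above the reactant at its lowest located minimum at ωB97M-V/def2-TZVP//B3LYP-D3(BJ)/def2-SVP in the gas phase of the difluoromethyl member lies 1.4 kcal/mol above that of the cyclobutyl member.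

The saddle points come next. By bond order is meant the Wiberg bond order in the IAO basis, by charge the IAO charge, at B3LYP-D3(BJ)/def2-SVP. The varied group stands on C3. The bond to look at now is H3-C3, and beside it H3-C8, the other bond to the migrating hydrogen. H3-C8 at the transition state of the difluoromethyl member, 1.37 Å, and H3-C3, 1.37 Å, are about the same, and H3-C3 and H3-C8 are about equally far along at the transition state of the difluoromethyl member. Turning to the cyclobutyl member, H3-C3 at the transition state of the cyclobutyl member, 1.35 Å, is shorter than H3-C8, 1.39 Å, and at the transition state of the cyclobutyl member, H3-C3 and H3-C8 are about equally far along. Across the pair, the two members are about the same in the H3-C8 distance, the H3-C3 distance, the charge on H3 and the charge on C8, all at the transition state. On the position along the path, the transition state is central in both members.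

At C3, the atom bearing the varied group, the charge on C3 at the transition state of the cyclobutyl member, -0.18 e, is more positive than that at the transition state of the difluoromethyl member, -0.23 e.

The step ends with the substituent on a new double bond at C3 and a methyl group at C8. For that end of the path, the reaction energy in electronic energy between the separate, relaxed molecules of the two sides at ωB97M-V/def2-TZVP//B3LYP-D3(BJ)/def2-SVP in the gas phase for the cyclobutyl member, -2.7 kcal/mol, is lower than that for the difluoromethyl member, -0.6 kcal/mol. The method behind the geometries has its own pair of barriers: the barrier in electronic energy above the reactant at its lowest located minimum at B3LYP-D3(BJ)/def2-SVP in the gas phase for the cyclobutyl member, 20.7 kcal/mol, is lower than that for the difluoromethyl member, 21.8 kcal/mol.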